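`C1CC(/[CH:6]=[CH:9]/[CH:5]=[CH:10]\[CH:11]=[CH:7]/[CH:8]=[CH2:1])C1`

A cyclobutyl ring sits on C6 in `C1CC(/[CH:6]=[CH:9]/[CH:5]=[CH:10]\[CH:11]=[CH:7]/[CH:8]=[CH2:1])C1>>C1CC([C@@H:6]2[CH2:1]\[CH:8]=[CH:7]/[CH:11]=[CH:10]\[CH:5]=[CH:9]/2)C1`. C6 is one end of a chain of eight carbons with four alternating double bonds, and C1, at the other end, is a methylene end that carries no group.

Which bonds have to change? C1-C6 forms. The product holds an eight-membered ring, with the cyclobutyl ring as its substituent. Along the chain, C1-C8, C7-C11, C10-C5 and C9-C6 each drop to a single bond, while C8-C7, C11-C10 and C5-C9 each rise to a double bond.

As drawn, from left to right, this step is an 8 pi electrocyclic ring closure of an octatetraene. The overall barrier would be counted from the lowest conformer of the tetraene; the reactant end of the computed path is a coiled form of the chain that lies above that conformer, so the height given below, counted from that end, is smaller and is not the overall barrier of the reaction.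

By bond order is meant the Wiberg bond order in the IAO basis, by charge the IAO charge, at B3LYP-D3(BJ)/def2-SVP. How far apart are the two chain ends at the saddle point, and how much of the new bond is there? This structure, with a single imaginary frequency of 279i cm-1, has a C1-C6 distance of 2.32 Å at the transition state and a C1-C6 bond order of 0.30. The closed ring has a C1-C6 distance of 1.53 Å at the product end of the path. C1-C6 has made 26% of its change in bond order at the transition state.

What has happened along the chain at that point? The bonds that end up double show a C8-C7 bond order of 1.35, a C11-C10 bond order of 1.36 and a C5-C9 bond order of 1.36. Of the bonds that end up single, the two at the chain ends show a C1-C8 bond order of 1.54 and a C9-C6 bond order of 1.49. This is an early transition state.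

Does either chain end take on charge as the two ends meet? The calculation places -0.26 e on C1 at the reactant end of the path and -0.25 e on C1 at the transition state. For the substituted end, it places -0.09 e on C6 at the reactant end of the path and -0.09 e on C6 at the transition state.

How high is the climb to this saddle point, and where does the step end? The setting, unless another is named: electronic energy, ωB97M-V/def2-TZVP//B3LYP-D3(BJ)/def2-SVP, the gas phase, with a barrier measured from the minimum at the reactant end of the path. For this ring closure the calculation arrives at a barrier that comes to 5.5 kcal/mol in electronic energy above the minimum at the reactant end of the path at ωB97M-V/def2-TZVP//B3LYP-D3(BJ)/def2-SVP in the gas phase. The closed ring then stands at a -23.2 kcal/mol reaction energy in electronic energy between the minima at the two ends of the path at ωB97M-V/def2-TZVP//B3LYP-D3(BJ)/def2-SVP in the gas phase.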